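Which bonds are made and broken in `C[Se@@:6]([CH2:4][CH:7]=[CH2:3])=[O:8]>>C[Se:6][O:8][CH2:3][CH:7]=[CH2:4]`, and what barrier does the calculation give for this step? The step drawn here, read from left to right, is a [2,3]-sigmatropic rearrangement of an allylic sulfoxide or selenoxide (the Mislow-Evans type).

C3-O8 has to be made and C4-Se6 has to be broken. These are the two bonds that appear or vanish between the drawn structures. Three further bonds keep their atoms and change their drawn order. C7-C4 rises to a double bond. C3-C7 drops to a single bond. Se6-O8 drops to a single bond.

The reactant is an open-chain allylic selenoxide. As drawn, Se6 carries three groups: an unlabelled methyl group, the oxygen O8 by a double bond, and the allyl chain through its methylene end C4. That chain runs from C4 to the methine carbon C7 and on to the terminal methylene carbon C3, which is joined to C7 by the double bond. O8 bears nothing but Se6. Se6 is a stereocentre with its configuration marked. The atoms that must meet, O8 and C3, stand at the two ends of the sequence O8, Se6, C4, C7, C3. At the saddle point these five reacting atoms form a ring. No hydrogen changes its place, and the methyl group stays on Se6.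

What is new in the product is the oxygen bridge between Se6 and C3. Se6 now bears the methyl group and O8 alone, with no stereo mark, and C4 is the terminal methylene carbon of the double bond.

Gas phase, electronic energies, barriers from the reactant at its lowest located minimum; the geometries come from B3LYP-D3(BJ)/def2-SVP. The barrier of this step: 9.2 kcal/mol at B3LYP-D3(BJ)/def2-SVP; 12.1 kcal/mol at B3LYP-D3(BJ)/def2-TZVP; the move, +2.9 kcal/mol. The 99 steps of its class computed alike show +5.9 kcal/mol in the median for that change, eight of ten between +2.4 kcal/mol and +7.2 kcal/mol: this step lies inside that span. A next step of this class computed alike: its barrier at B3LYP-D3(BJ)/def2-SVP plus the class's median, give or take 3.5 kcal/mol, is what to expect at B3LYP-D3(BJ)/def2-TZVP: it held in eight of ten or more of these steps. For this step too the sum came within the allowance: 15.1 kcal/mol, 3.0 kcal/mol from its barrier at B3LYP-D3(BJ)/def2-TZVP; taken as it is, the barrier at B3LYP-D3(BJ)/def2-SVP misses that at B3LYP-D3(BJ)/def2-TZVP by 2.9 kcal/mol; this step is itself among the 99 steps counted.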